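A: Take `N#C[C:1]1=[C:6](C#N)[C@H:8]2[CH2:2][CH2:7][C@@H:3]1[CH:10]=[C:9]2c1ccc(Cl)cc1>>N#C[c:1]1[c:6](C#N)[cH:8][c:9](-c2ccc(Cl)cc2)[cH:10][cH:3]1.[CH2:2]=[CH2:7]`: C8-C2 and C3-C7 are the two bonds that break, and no bond forms between atoms that are unbonded in the reactant.

B: Then what is made?

A: Only bond orders change. C7-C2 rises to a double bond, and that pair of carbons leaves as ethene.

B: Walk me through the reactant around those atoms.

A: C8 and C3 are the two bridgeheads, each with one hydrogen. Three bridges join them: the methylene pair C2 and C7, with C2 on C8 and C7 on C3; the doubly bonded pair C6 and C1; and the doubly bonded pair C9 and C10. Each pair of bridges closes a six-membered ring.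

B: Where do the substituents stand?

A: C1 and C6 each carry a cyano group. C9 carries the para-chlorophenyl group, and C10 carries one hydrogen.

B: Which ring survives?

A: The one through C1, C6, C8, C9, C10 and C3. With the methylene bridge gone, each of these six carbons has three neighbours.

B: So that ring ends up as a benzene ring?

A: Yes. C8-C6, C8-C9, C1-C3 and C3-C10 gain double-bond character, while C6-C1 and C10-C9 give up their drawn double bonds to the ring.

B: What does the product look like around the ring?

A: The two cyano groups stand on the neighbouring carbons C1 and C6, and the para-chlorophenyl group on C9 stands para to C1. The hydrogens on C8, C3 and C10 stay where they are, the two methylene carbons keep theirs, and no bond to hydrogen changes in this step.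

B: And the barrier for that step?

A: No structure was relaxed in a solvent: each number there rests on single points at the gas-phase geometries and is set against the gas phase; energies are electronic, at B3LYP-D3(BJ)/def2-SVP, the barrier counted from the minimum at the reactant end of the path; 0.5 kcal/mol or less counts as about the same. The calculation finds a barrier of 30.9 kcal/mol in the gas phase for this step.

B: In acetonitrile the conductor-like model lowers the barrier by 1.0 kcal/mol and SMD lowers it by 0.3 kcal/mol: the second counts as about the same as in the gas phase.

A: In toluene the conductor-like model lowers the barrier by 0.5 kcal/mol and SMD raises it by 0.4 kcal/mol: both count as about the same as in the gas phase.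

B: Acetonitrile and toluene leave the barrier about where the other does, 0.5 kcal/mol apart, both in the conductor-like model.

A: By charge is meant the IAO charge.

B: The labelled atoms are the ring carbons C1, C6, C8, C9, C10 and C3 and the methylene carbons C2 and C7: C8-C2 and C3-C7 break, C7-C2 rises to a double bond, and the bonds around the ring, C8-C6, C8-C9, C1-C3, C3-C10, C6-C1 and C10-C9, change their order.

A: Signs aside, the labelled atoms bear about as much charge at the transition state as at the reactant end of the path.

B: In every 100 steps computed alike whose labelled atoms bear about as much charge, signs aside, at the transition state, acetonitrile in the conductor-like model lowers the barrier in 46, raises it in 18 and leaves it about the same in 36: this step belongs to the 46 with the lower barrier; in SMD acetonitrile leaves this step's barrier about the same.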